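In the step `[c:6]1c(c(-c2ccccc2)nc(-c2ccccc2)c1OC[CH:1]=[CH2:5])C(=O)O>>n1c(-c2ccccc2)c2[c:6](c(c1-c1ccccc1)C(O)=O)[CH2:5][CH:1]CO2`, the radical carbon C6 is a member of a pyridine ring and carries no hydrogen. One ring neighbour of C6 bears a carboxylic acid group; the other bears the allyloxy chain, in which oxygen is joined to a methylene carbon, that carbon to C1, and C1 by a double bond to the terminal methylene carbon C5. Two phenyl groups stand on the ring carbons next to the ring nitrogen. The step is a closure of a six-membered ring by an aryl radical onto an allyl group. The drawing demands one new bond: C5-C6 forms. C5-C1 falls to a single bond, and the radical centre of the product is C1. The new ring holds the oxygen, the chain methylene, C1, C5, C6 and the ring carbon bearing the oxygen. How long is the new bond at the transition state, and how much has the double bond stretched there? How high is the barrier? Where does the step finish in energy? The alkene unit of the chain has C5-C1 of length 1.32 Å at the path's start. The calculation yields C5-C6 at 2.37 Å at the transition state, alongside C5-C1 at 1.34 Å in the transition state. The closed ring has C5-C6 of length 1.51 Å at the product end of the path, with C5-C1 at 1.49 Å at the path's end. A neural network potential named OrbMol v2 supplied geometries and energies. For the energies, barriers count from the starting minimum, as gas-phase free energy (298 K and 1 atm, low modes treated after Grimme). The closure of the ring faces a barrier that comes to 5.4 kcal/mol. The balance of the step is a reaction energy of -36.9 kcal/mol from the first minimum to the last. One starting conformer underlies the barrier. The potential was built to copy ωB97M-V/def2-TZVPD.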